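In the reaction `C/[C:7](=[N:9]\c1ccco1)[O:4][c:6]1ccccc1>>C[C:7]([N:9](c1ccco1)[c:6]1ccccc1)=[O:4]`, the carbon C7 bears a methyl group and stands between two heteroatoms: O4, joined to it by a single bond, and N9, joined to it by a double bond. O4 carries a phenyl ring through the ring carbon C6. N9 carries a furan ring through the ring carbon next to the furan oxygen. Each heteroatom on the left side thus holds one ring, and C7 links the two.

Setting the two sides against each other shows which group changes its place. The methyl group stays on C7, and the furan ring stays on N9. The phenyl ring stands on N9 on the right side. Both sides hold the same atoms, so one molecule isomerises and no second partner appears in the equation. What must happen at C6? It exchanges O4 for N9 as its partner, so C6-O4 breaks and C6-N9 forms. O4 and N9 are both bonded to C7, so the shift spans a chain of three atoms. What happens along that chain? O4 ends bonded to C7 alone, and O4-C7 rises to a double bond. N9 ends with three carbon substituents, and C7-N9 drops to a single bond. The right side is thus an amide, in which N9 bears the acetyl group, the phenyl ring and the furan ring. Neither ring changes as drawn: the phenyl ring keeps its six carbons and the furan ring its five ring atoms.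

No structure was relaxed in a solvent: each number there rests on single points at the gas-phase geometries and is set against the gas phase; energies are electronic, at B3LYP-D3(BJ)/def2-SVP, the barrier counted from the minimum at the reactant end of the path; 0.5 kcal/mol or less counts as about the same. For the shift of C6 from O4 to N9, the calculation finds a barrier of 44.5 kcal/mol in the gas phase. For acetonitrile, the conductor-like model lowers the barrier by 1.2 kcal/mol; SMD lowers it by 1.6 kcal/mol. For toluene, the conductor-like model lowers the barrier by 0.7 kcal/mol; SMD lowers it by 1.2 kcal/mol. In the conductor-like model the barrier comes out about the same in acetonitrile and in toluene: 0.5 kcal/mol apart. Charges are IAO charges. The labelled atoms are C6, the phenyl ring carbon; O4, the oxygen; C7, the carbon bearing the methyl group; and N9, the nitrogen bearing the furan ring; at them C6-N9 forms, C6-O4 breaks, O4-C7 rises to a double bond and C7-N9 drops to a single bond. At the transition state the labelled atoms bear about as much charge, signs aside, as at the reactant end of the path. In every 100 steps computed alike whose labelled atoms bear about as much charge, signs aside, at the transition state, acetonitrile in the conductor-like model lowers the barrier in 46, raises it in 18 and leaves it about the same in 36: this step belongs to the 46 with the lower barrier; in SMD acetonitrile lowers this step's barrier.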